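`[CH:6]#[N+:9][NH-:5].C[C:1](C)=[CH:4]C=O`

Which bonds have to be made and broken between C6, C4, N5 and C1? You can read them off the reaction as drawn: `[CH:6]#[N+:9][NH-:5].C[C:1](C)=[CH:4]C=O>>C[C:1]1(C)[NH:5][N:9]=[CH:6][C@@H:4]1C=O`. As drawn, from left to right, this step is a 1,3-dipolar cycloaddition of a nitrile imine to an alkene.

Start with the nitrile imine, `[CH:6]#[N+:9][NH-:5]`. You see a chain of three heavy atoms: C6, N9, N5. C6 carries one hydrogen and a triple bond to N9. N9 bears the formal positive charge and has a single bond to N5. N5 bears the formal negative charge and one hydrogen. What sits on the two ends of this chain beyond those hydrogens? Nothing: C6 and N5 carry no substituent.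

Now the alkene, `C[C:1](C)=[CH:4]C=O`. Its double bond joins C1 and C4. C1 carries two methyl groups and no hydrogen. C4 carries one hydrogen and a formyl group, so the two ends of this double bond are drawn with different groups.

Which end of the chain meets which end of the alkene? The labels tell you. C6, the carbon end, meets C4, the carbon with the formyl group. N5, the nitrogen end, meets C1, the carbon with the two methyl groups. So C6-C4 forms and N5-C1 forms: two bonds form, and none breaks outright. And the bonds already present? C6-N9 drops to a double bond, and C4-C1 drops to a single bond. N9-N5 is drawn single on both sides of the arrow.

What is new in the product, `C[C:1]1(C)[NH:5][N:9]=[CH:6][C@@H:4]1C=O`? You now have a five-membered ring of C1, N5, N9, C6 and C4, free of formal charges. C1 bears its two methyl groups, N5 keeps its hydrogen, and C4, with its hydrogen and formyl group, is drawn as a stereocentre.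

B3LYP-D3(BJ)/def2-SVP, gas phase, for energies, geometries and harmonic frequencies alike; in this class two molecules meet at the saddle point, and both barriers count from the separated molecules. Vibrations keep half a quantum each even at absolute zero: the zero-point energy; its change on the way to the saddle point goes into the barrier. This reaction's barrier: 3.2 kcal/mol in electronic energy, 4.8 kcal/mol with zero-point energy; the correction is +1.6 kcal/mol. 176 reactions of the class are counted: their median correction is +1.4 kcal/mol, and four of five run from +0.8 kcal/mol to +1.6 kcal/mol. For a further reaction of the class: its electronic barrier plus 1.4 kcal/mol, margin 0.6 kcal/mol: enough in at least four of five counted reactions. For this reaction the sum is 4.6 kcal/mol, the computed barrier 4.8 kcal/mol: a gap of 0.2 kcal/mol, inside the margin.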